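`C[CH:1]([OH:9])[NH:5][CH:2]=O`

The ring of atoms in which the bonds change has four members at the saddle point: C1, N5, C2 and O9, placed by the labels of the reaction as drawn, `C[CH:1]([OH:9])[NH:5][CH:2]=O>>[H]/[N:5]=[CH:1]/C.O=[CH:2][OH:9]`.

A carbon-oxygen bond forms, a carbon-nitrogen bond breaks, a carbon-oxygen bond breaks and a carbon-nitrogen single bond becomes a double bond: this pattern the step shares with the other members of its class, steps that start from one molecule, all from two public data sets, all recomputed at one level. In the steps of one class the same bonds change and the same ones share an atom; the members have at most 10 non-hydrogen atoms.

What does the step start from? One molecule, a formamide with a substituted nitrogen, `C[CH:1]([OH:9])[NH:5][CH:2]=O`. C1 bears a methyl group, a hydrogen and the hydroxyl oxygen O9, and it is bonded to N5. N5 bears a hydrogen and joins C1 to the formyl carbon C2. C2 bears a hydrogen and a doubly bonded oxygen. O9 bears a hydrogen.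

Which bonds change at these atoms? O9 is bonded to C1 in the reactant and to C2 in the product: C1-O9 breaks and C2-O9 forms. N5 is bonded to both carbons in the reactant and to C1 alone in the product: N5-C2 breaks, and C1-N5 rises to a double bond.

What is new in the products? The one molecule has become two. The imine `[H]/[N:5]=[CH:1]/C` has the double bond C1-N5, with a methyl group and a hydrogen on C1 and a hydrogen on N5. Formic acid `O=[CH:2][OH:9]` has the new bond C2-O9, and C2 now bears the hydroxyl group, a hydrogen and the doubly bonded oxygen.

Both barriers count from the minimum at the reactant end of the path, at B3LYP-D3(BJ)/def2-SVP in the gas phase, with geometries and harmonic frequencies of that level; in this class one molecule passes through the saddle point. At absolute zero the vibrations still hold energy, the zero-point energy; its change up to the saddle point corrects the electronic barrier.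

This step's barrier: 65.4 kcal/mol in electronic energy, 63.1 kcal/mol with zero-point energy; the correction is -2.3 kcal/mol.

In the 134 steps counted for this class the median correction is -3.2 kcal/mol, four in five from -4.0 kcal/mol to -2.3 kcal/mol; this step's correction lies at the upper end of that range.

For a further step of the class: its electronic barrier less 3.2 kcal/mol, margin 0.9 kcal/mol: enough in at least four of five counted steps.

Here: 65.4 kcal/mol less 3.2 kcal/mol leaves 62.2 kcal/mol, against 63.1 kcal/mol computed: 0.9 kcal/mol apart, inside the margin.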